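Looking at `O=[S@:4]1[CH2:2][CH:5]=[CH:3][C@H:6](c2ncco2)[O:7]1>>O=[S:4]=[O:7].c1coc(/[CH:6]=[CH:3]/[CH:5]=[CH2:2])n1`, the forecaster thought of a ring that gives up sulfur dioxide and leaves a conjugated diene behind. As drawn, from left to right, this step is a retro-hetero-Diels-Alder loss of sulfur dioxide from a sultine to a diene. The drawing can be read without any help. The ring holds six atoms, running S4, C2, C5, C3, C6, O7 and back to S4. The ring's one double bond joins C5 and C3. C6 carries the oxazole ring, and S4 carries an oxygen outside the ring. Two ring bonds break, C2-S4 and C6-O7. C5-C3 drops to a single bond, while C2-C5 and C3-C6 rise to double bonds, and O7-S4 rises to a double bond as the sulfur dioxide leaves.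

The forecaster reasoned that the two breaking bonds were not equivalent. It reasoned that C6 would take on allylic and heteroaryl-stabilised character as C6-O7 stretched. C2-S4 was thought to start long and soft. The forecaster assumed that sulfur could tolerate a partial bond over a large distance. It concluded that C2-S4 would be the longer of the two at the transition state. From this the forecaster inferred a length for each bond. For the barrier, the forecaster argued that the conjugating oxazole group would lower the energy of the incipient diene. It assumed that a sultine of this kind would be only modestly bound against loss of sulfur dioxide, and it inferred a figure for the barrier from those two points. The forecaster judged the fragmentation to be roughly thermoneutral, so it concluded that the transition state would sit near the middle of the path.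

A chemist reading the result wants the geometry in hand ahead of any energy. Begin with the sulfur end of the ring, where the calculation has C2-S4 measuring 1.85 Å at the reactant end of the path and then C2-S4 measuring 2.17 Å at the transition state. The forecast of 2.35 Å for C2-S4 came out 0.18 Å too long. Now the oxygen end of the ring, where the optimised structures have C6-O7 measuring 1.44 Å at the reactant end of the path and then C6-O7 measuring 1.95 Å at the transition state. The forecast of 2.05 Å for C6-O7 came out 0.10 Å too long, which counts as a hit.

Distances tell one part of the story, and bonding tells the next. Bond orders come in here, and bond orders are Wiberg bond orders in the IAO basis and charges are IAO charges, at B3LYP-D3(BJ)/def2-SVP. The two breaking bonds stand at a bond order of 0.51 for C2-S4 at the transition state and a bond order of 0.40 for C6-O7. Inside the four-carbon chain the transition state carries a bond order of 1.30 for C2-C5 and a bond order of 1.28 for C3-C6, beside a bond order of 1.55 for C5-C3. The link between sulfur and the ring oxygen stands at a bond order of 1.07 for O7-S4. How far along the path do these numbers place the molecule? C2-S4 has covered 42% of the way to its product bond order, and C6-O7 has covered 57% of the way to its product bond order. On average the two breaking bonds stand at 50% of their change in bond order, with a synchronicity of 0.85 at the transition state. The blind forecast that the transition state would be central holds: the transition state is central.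

The departing sulfur and oxygen deserve a glance as well. O7 carries a charge of -0.56 e on O7 at the reactant end of the path and then a charge of -0.68 e on O7 at the transition state. S4 has a charge of 1.25 e on S4 at the reactant end of the path and then a charge of 1.27 e on S4 at the transition state.

That leaves the energy of the step, which is what decides how a chemist would treat this compound. Energies are given in electronic energy at ωB97M-V/def2-TZVP//B3LYP-D3(BJ)/def2-SVP in the gas phase, unless something else is named, and a barrier is counted from the minimum at the reactant end of the path. Across the whole step the calculation gives a reaction energy of 2.6 kcal/mol in electronic energy between the minima at the two ends of the path at ωB97M-V/def2-TZVP//B3LYP-D3(BJ)/def2-SVP in the gas phase. What does a surrounding medium do to the climb? Going from the gas phase to the SMD (solvation model based on density) continuum model of acetonitrile at B3LYP-D3(BJ)/def2-SVP, in electronic energy, moves the barrier, counted from the reactant at its lowest located minimum, by 0.2 kcal/mol, which counts as about the same. The non-polar case reads the same way in kind: going from the gas phase to the SMD (solvation model based on density) continuum model of toluene at B3LYP-D3(BJ)/def2-SVP, in electronic energy, moves the barrier, counted from the reactant at its lowest located minimum, by 0.0 kcal/mol, which counts as about the same. How high is the climb itself, method by method? Keeping the structures of the saddle point and of the minima on both sides as B3LYP-D3(BJ)/def2-SVP gave them, the barrier in electronic energy above the minimum at the reactant end of the path in the gas phase is 14.0 kcal/mol at B3LYP-D3(BJ)/def2-SVP, 13.0 kcal/mol at B3LYP/6-31G(d), 23.2 kcal/mol at M06-2X/6-311+G(d,p), 20.9 kcal/mol at M06-2X/def2-TZVP and 21.0 kcal/mol at ωB97M-V/def2-TZVP. The blind forecast of 22.0 kcal/mol for the barrier in electronic energy above the minimum at the reactant end of the path at ωB97M-V/def2-TZVP//B3LYP-D3(BJ)/def2-SVP in the gas phase came out 1.0 kcal/mol too high, which counts as a hit.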